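How far has each of the two new ring bonds come when this step reaches its transition state?

Start from the drawing: `C[N-:5][N+:8]#[C:6]c1ccccc1F.COC(=O)[C:1]#[N:9]>>COC(=O)[c:1]1[n:5](C)[n:8][c:6](-c2ccccc2F)[n:9]1`. The step drawn here, read from left to right, is a 1,3-dipolar cycloaddition of a nitrile imine to a cyano group. Partner A is `C[N-:5][N+:8]#[C:6]c1ccccc1F`, which bears N5, C6 and N8, and partner B is `COC(=O)[C:1]#[N:9]`, which bears C1 and N9.

Reading the left side: C6 carries the fluorophenyl ring and is triple-bonded to N8, and N8 is joined to N5. N5 carries the methyl group and the formal negative charge, and N8 the formal positive one. C1 carries the ester group and is triple-bonded to N9. The new bonds are C6-N9 and N5-C1. That closes a ring of five atoms in the product.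

Open points for later me: does one new bond run ahead of the other, what becomes of the two triple bonds, which partner hands over charge, and what does bending each partner cost?

Geometry first. The optimised structure has a single imaginary frequency of 300i cm-1 and C6-N9 at 2.18 Å and N5-C1 at 2.23 Å at the transition state. For scale, the same two bonds end as a C6-N9 distance of 1.36 Å at the product end of the path and an N5-C1 distance of 1.37 Å.

Now the bonding. Charges are IAO charges and bond orders are Wiberg bond orders in the IAO basis, at B3LYP-D3(BJ)/def2-SVP. Which new bond has come further? The bond order of C6-N9 at the transition state, 0.26, and that of N5-C1, 0.23, are about the same. C6-N9 has covered 19% of the way to its product bond order at the transition state, and N5-C1 has covered 18% of the way to its product bond order. At the transition state, C6-N9 and N5-C1 are about equally far along. Along the path C6-N9 and N5-C1 change together. Along the path the bonds change in one stage. This is an early transition state.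

And the two drawn triple bonds at this point? They stand at a bond order of 2.07 for C6-N8 at the transition state and a bond order of 2.59 for N9-C1.

Which partner gives electrons? Partner A has given up 0.16 e of charge at the transition state, and partner B has taken up 0.16 e of charge at the transition state. On the orbital side, the gap from the HOMO of partner B to the LUMO of partner A at B3LYP-D3(BJ)/def2-SVP, 7.3 eV, is larger than the gap from the HOMO of partner A to the LUMO of partner B at B3LYP-D3(BJ)/def2-SVP, 3.8 eV.

What does it cost to bend each partner into shape? What follows is electronic energy at ωB97M-V/def2-TZVP on geometries from B3LYP-D3(BJ)/def2-SVP in the gas phase, with each barrier counted from the complex of the two partners, wherever nothing else is named. The electronic distortion energy of partner A at B3LYP-D3(BJ)/def2-SVP in the gas phase, 12.8 kcal/mol, is larger than that of partner B, 3.5 kcal/mol. Against that cost stands an electronic interaction energy of -19.3 kcal/mol between the two distorted partners at the transition state at B3LYP-D3(BJ)/def2-SVP in the gas phase.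

How high is the step, then? The calculation gives a 9.4 kcal/mol barrier in electronic energy above the complex of the two partners at ωB97M-V/def2-TZVP//B3LYP-D3(BJ)/def2-SVP in the gas phase.

Where does it end? The step closes out with a reaction energy of -86.6 kcal/mol in electronic energy between the minima at the two ends of the path at ωB97M-V/def2-TZVP//B3LYP-D3(BJ)/def2-SVP in the gas phase.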